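Read the structures as drawn, `CC[C:2]#[N+:7][CH-:3][C:8](C)=[CH2:5]>>CC[C:2]1=[N:7][CH:3]=[C:8](C)[CH2:5]1`: an ethyl group sits on C2, a methyl group sits on C8, one hydrogen sits on C3, and C5 is a methylene end. On the left, C2 is joined to N7 by a triple bond, N7 bears the positive charge and C3 the negative one; the right side bears no formal charge. As drawn, from left to right, this step is a 1,5-electrocyclisation of a C-vinyl nitrile ylide.

What has to happen, going by the drawing alone? C2-C5 forms, and that is the one new bond. C8-C5 drops to a single bond, and C3-C8 rises to a double bond. C2-N7 is drawn triple on the left and double on the right. The product holds a five-membered ring of C2, N7, C3, C8 and C5, with the ethyl group still on C2 and the methyl group still on C8.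

None of that says what the step costs. How high is the saddle point between these two structures, and how much energy separates the two ends? A sceptic has a further question: whose number is it? Each level has to be asked separately. The saddle point and the minima on both sides were optimised at B3LYP-D3(BJ)/def2-SVP, and each further level is a single point on those structures. One thing has to be fixed before any number: the setting, unless another is named: electronic energy, B3LYP-D3(BJ)/def2-SVP, the gas phase, with a barrier measured from the reactant at its lowest located minimum.

Begin where the structures were found: the saddle point stands at a 13.3 kcal/mol barrier in electronic energy above the reactant at its lowest located minimum at B3LYP-D3(BJ)/def2-SVP in the gas phase. What does the first single point report for that same saddle point? It reports a 13.9 kcal/mol barrier in electronic energy above the reactant at its lowest located minimum at B3LYP/6-31G(d)//B3LYP-D3(BJ)/def2-SVP in the gas phase. The second single point brings a 12.8 kcal/mol barrier in electronic energy above the reactant at its lowest located minimum at M06-2X/6-31G(d)//B3LYP-D3(BJ)/def2-SVP in the gas phase. The third single point brings a 12.5 kcal/mol barrier in electronic energy above the reactant at its lowest located minimum at PBE0-D3(BJ)/def2-SVP//B3LYP-D3(BJ)/def2-SVP in the gas phase.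

What about the far end of the path, where the ring stands closed? The level of the geometry assigns the step a -41.4 kcal/mol reaction energy in electronic energy between the reactant and the product, each at its lowest located minimum at B3LYP-D3(BJ)/def2-SVP in the gas phase. The first single point assigns it a -42.4 kcal/mol reaction energy in electronic energy between the reactant and the product, each at its lowest located minimum at B3LYP/6-31G(d)//B3LYP-D3(BJ)/def2-SVP in the gas phase. The second assigns it a -49.8 kcal/mol reaction energy in electronic energy between the reactant and the product, each at its lowest located minimum at M06-2X/6-31G(d)//B3LYP-D3(BJ)/def2-SVP in the gas phase. The third assigns it a -48.2 kcal/mol reaction energy in electronic energy between the reactant and the product, each at its lowest located minimum at PBE0-D3(BJ)/def2-SVP//B3LYP-D3(BJ)/def2-SVP in the gas phase.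

One question remains for the saddle point: how far does each single point stand from the level of the geometry? Take them in the same order. For the first, with B3LYP-D3(BJ)/def2-SVP as the reference, B3LYP/6-31G(d)//B3LYP-D3(BJ)/def2-SVP moves the barrier, counted from the reactant at its lowest located minimum, by no more than 0.6 kcal/mol, in electronic energy in the gas phase: the two values count as about the same. For the second, with B3LYP-D3(BJ)/def2-SVP as the reference, M06-2X/6-31G(d)//B3LYP-D3(BJ)/def2-SVP moves the barrier, counted from the reactant at its lowest located minimum, by no more than 0.5 kcal/mol, in electronic energy in the gas phase: the two values count as about the same. For the third, with B3LYP-D3(BJ)/def2-SVP as the reference, PBE0-D3(BJ)/def2-SVP//B3LYP-D3(BJ)/def2-SVP moves the barrier, counted from the reactant at its lowest located minimum, by no more than 0.8 kcal/mol, in electronic energy in the gas phase: the two values count as about the same.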